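Read the reaction as drawn, `O=[N+]([O-])c1cccc([N:9]=[N+:5]=[N-:8])c1.CS(=O)(=O)[C:2]#[N:7]>>CS(=O)(=O)[c:2]1[n:9](-c2cccc([N+](=O)[O-])c2)[n:5][n:8][n:7]1`, and name the bonds that have to be made: N9-C2 and N8-N7. The step drawn here, read from left to right, is a 1,3-dipolar cycloaddition of an organic azide to a cyano group.

What does each molecule bring? The azide `[N-:8]=[N+:5]=[N:9]c1cccc([N+](=O)[O-])c1` is a chain of three nitrogens, N9, N5 and N8, and you will see the formal plus charge on N5 and the formal minus charge on N8. N9 is the end of the chain bonded to a benzene ring, and that ring carries a nitro group meta to N9. The partner `CS(=O)(=O)[C:2]#[N:7]` holds the cyano group, with C2 triple-bonded to N7, and C2 is bonded to the sulfur of a methylsulfonyl group. Where do the new bonds land? Each end of the azide chain meets one end of the cyano group: N9 takes C2, and N8 takes N7. What has to be broken, then? Look at the drawing and you find that no two atoms come apart: N5 and N8 stay bonded to each other, and so do C2 and N7. The product `CS(=O)(=O)[c:2]1[n:7][n:8][n:5][n:9]1-c1cccc([N+](=O)[O-])c1` is a ring of five atoms, one carbon and four nitrogens, and the benzene ring stands on the ring nitrogen N9, beside C2 with its methylsulfonyl group.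

The structures are the gas-phase ones throughout, and a solvent model is laid on them in single-point calculations; the barriers told here are electronic energies, all at B3LYP-D3(BJ)/def2-SVP; each barrier stands above the separated molecules. For this step the calculation gives a barrier of 12.3 kcal/mol in a conductor-like polarizable continuum model of acetonitrile and of 10.3 kcal/mol in the SMD (solvation model based on density) continuum model of acetonitrile, and the shift is -2.0 kcal/mol. Among the steps counted for the class, 31 in all, a median shift of -1.6 kcal/mol is found, and a span of -1.9 kcal/mol to -1.2 kcal/mol for eight of ten; this step is one of the counted; it lies below that span. When a further step of the class is taken up, the class's rule gives that step's barrier in the SMD model of acetonitrile as the one in the conductor-like model of acetonitrile less 1.6 kcal/mol, in most cases within 0.4 kcal/mol, the span's greatest distance from the median; the margin speaks of the shift alone and leaves open whether either model is right. With this step's own numbers the rule reads 12.3 kcal/mol less 1.6 kcal/mol, or 10.7 kcal/mol; the calculation in the SMD model of acetonitrile gives 10.3 kcal/mol; the gap, 0.4 kcal/mol, lies inside the margin; the barrier in the conductor-like model of acetonitrile, left as it is, lies 2.0 kcal/mol from the value computed in the SMD model of acetonitrile; a step past the span's end nearer the median may still be inside the margin, which goes by the longer side.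

How often such an estimate holds was counted on some computed cases of the class; for further cases it may hold less often.

On the same geometries the more reliable ωB97M-V/def2-TZVP puts this step's gas-phase barrier 8.1 kcal/mol higher than B3LYP-D3(BJ)/def2-SVP does.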